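`CC(C)[C:5]1=[CH:9][C:1](=O)[C@@H:6]1C#N`

C1-C6 breaks, and that is the one bond lost in this step. In the same step C1-C9 rises to a double bond, C5-C6 rises to a double bond, and C9-C5 drops to a single bond. Nothing new is made between atoms that start apart: every pair of carbons joined in the product is already a pair of neighbours in the ring. The whole change, drawn with its labels, is `CC(C)[C:5]1=[CH:9][C:1](=O)[C@@H:6]1C#N>>CC(C)/[C:5]([CH:9]=[C:1]=O)=[CH:6]/C#N`.

The starting material is `CC(C)C1=CC(=O)[C@@H]1C#N`, a small ring ketone that carries an isopropyl group and a cyano group. Its ring has four carbons, one of them a carbonyl carbon, and holds one carbon-carbon double bond. With the labels it reads `CC(C)[C:5]1=[CH:9][C:1](=O)[C@@H:6]1C#N`.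

Walk round that ring. C1 is the carbonyl carbon, and its ring neighbours are C9 and C6. C9 carries one hydrogen and no other group. C5 bears the isopropyl group. C6 bears the cyano group and one hydrogen, and it is the one stereocentre in the molecule. The cyano group therefore sits on a reacting atom, and so does the isopropyl group.

The product is `CC(C)/C(C=C=O)=C/C#N`, an open chain with no ring left, and with labels it reads `CC(C)/[C:5]([CH:9]=[C:1]=O)=[CH:6]/C#N`. C1 ends as the central carbon of a ketene, with its oxygen on one side and C9 on the other. C9 keeps its hydrogen and links the ketene to C5. C5 keeps the isopropyl group. C6 keeps its hydrogen and the cyano group, and it is now an alkene carbon in place of a stereocentre. As drawn, the cyano group and the isopropyl group stand on opposite sides of the alkene.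

35 reactions that we have computed ourselves make up a card of this reaction's class: each, as drawn, an electrocyclic ring opening of a cyclobutenone to a vinylketene, each with a path that joins its two ends; all of them lie outside the larger kinds of reactant in this class, and have an alkyl group as their varied group. Energies are electronic energies at ωB97M-V/def2-TZVP//B3LYP-D3(BJ)/def2-SVP in the gas phase; a barrier counts from the minimum at the reactant end of the path. Eight of ten barriers of the card lie between 25.5 kcal/mol and 37.3 kcal/mol; the median is 31.8 kcal/mol. As an estimate for a member left out, the median of the others has a mean absolute error of 3.9 kcal/mol; for 34% of the members it lies within two kcal/mol. Left out in its turn, this reaction is given 32.0 kcal/mol. Its calculated barrier is 25.4 kcal/mol. Against the card's middle eight tenths this barrier lies at the span's lower edge. The estimate came out 6.6 kcal/mol too high, a miss larger than the card's mean error of 3.9 kcal/mol. At the saddle point, C1-C6 measures 2.10 Å to 2.17 Å in eight of ten of the card's reactions, 2.12 Å by the card's estimate and 2.17 Å in the calculation. Judged by how far the bond changes have come, the transition state is late.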